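`C[C:5](=[O:1])[C-:2](C)[N+:3]#[C:9]C(F)(F)F`

Change one group on a ring closure, and how far does the barrier move when the group on C9 goes from trifluoromethyl to 4-fluorophenyl?

Begin with the trifluoromethyl member, drawn with labels on its reacting atoms: `C[C:5](=[O:1])[C-:2](C)[N+:3]#[C:9]C(F)(F)F>>C[c:5]1[o:1][c:9](C(F)(F)F)[n:3][c:2]1C`. The 4-fluorophenyl member starts from `CC(=O)[C-](C)[N+]#Cc1ccc(F)cc1` and ends as `Cc1nc(-c2ccc(F)cc2)oc1C`.

Read the reactant with me. C2 carries the formal negative charge, N3 carries the formal positive charge, and N3 is triply bonded to C9. C5 holds the carbonyl oxygen, O1. What has to happen for the ring to close? C9-O1 forms, and it is the one new bond in the drawing. Around it the drawn bonds shift: C9-N3 drops to a double bond, C5-O1 drops to a single bond, and C2-C5 rises to a double bond. The product holds a five-membered ring.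

Now, where does the change sit? The varied group is attached to C9 itself, an atom that gains a bond in this step. That leaves you with two open questions. What happens to the barrier when this group is swapped? And what does each transition state look like?

Take the energies in hand. The level is ωB97M-V/def2-TZVP//B3LYP-D3(BJ)/def2-SVP in the gas phase, the energies are given in electronic energy and a barrier is counted from the reactant at its lowest located minimum, unless something else is named. So what does the swap do? Going from the 4-fluorophenyl member to the trifluoromethyl member raises the barrier in electronic energy above the reactant at its lowest located minimum at ωB97M-V/def2-TZVP//B3LYP-D3(BJ)/def2-SVP in the gas phase by 1.5 kcal/mol, from 4.3 kcal/mol to 5.8 kcal/mol.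

Next, look inside the two transition states. The bond orders are of Wiberg's kind, in the IAO basis, at B3LYP-D3(BJ)/def2-SVP. The group stands on C9, so your eye goes to the new bond on that atom. How far has C9-O1 come? C9-O1 has covered 13% of the way to its product bond order at the transition state of the trifluoromethyl member, and C9-O1 has covered 8% of the way to its product bond order at the transition state of the 4-fluorophenyl member. Where on the path do the two saddle points stand? The transition state is early in both members.

Now follow each path to its end. Where does the step finish, once the ring is closed? The reaction energy in electronic energy between the reactant and the product, each at its lowest located minimum at ωB97M-V/def2-TZVP//B3LYP-D3(BJ)/def2-SVP in the gas phase for the trifluoromethyl member, -48.5 kcal/mol, is higher than that for the 4-fluorophenyl member, -50.7 kcal/mol.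

One last question for you: how do the two barriers read with the method that built the geometries? The barrier in electronic energy above the reactant at its lowest located minimum at B3LYP-D3(BJ)/def2-SVP in the gas phase for the trifluoromethyl member, 5.9 kcal/mol, is higher than that for the 4-fluorophenyl member, 3.2 kcal/mol.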